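Of the four carbons that react in `C[c:11]1[n:9][n:10][cH:5][n:1][n:6]1.O=[N+]([O-])/[CH:7]=[CH:4]/C(F)(F)F>>C[C@:11]12[N:9]=[N:10][C@H:5]([N:1]=[N:6]1)[C@H:7]([N+](=O)[O-])[C@H:4]2C(F)(F)F`, C11 carries a methyl group, C5 a hydrogen, C7 a nitro group and a hydrogen, and C4 a trifluoromethyl group and a hydrogen. Next to the two reacting carbons of the azine stand ring nitrogens with no substituent: N9 and N6 flank C11, and N10 and N1 flank C5. As drawn, from left to right, this step is a Diels-Alder reaction of an azine with an alkene.

The azine, `C[c:11]1[n:9][n:10][cH:5][n:1][n:6]1`, is a six-membered ring of four nitrogens and two carbons. Round the ring the atoms run C11, N9, N10, C5, N1, N6, so C11 and C5 are separated by two nitrogens on either path. The alkene, `O=[N+]([O-])/[CH:7]=[CH:4]/C(F)(F)F`, has C7 and C4 joined by its double bond, and each of these carbons has one substituent besides its hydrogen. The nitro group is attached through its nitrogen, which bears a formal positive charge, and one of its oxygens bears a formal negative charge. Methyl and hydrogen mark the two ends of the azine, nitro and trifluoromethyl the two ends of the alkene, and the reaction as drawn fixes one pairing of these ends.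

Two bonds form, and none breaks. C11-C4 is a new bond, linking the carbon with the methyl group to the carbon with the trifluoromethyl group. C5-C7 is a new bond, linking the carbon with the ring hydrogen to the carbon with the nitro group. C4-C7 drops to a single bond. C11-N9, C11-N6, N10-C5 and N1-C5 each drop to a single bond, while N9-N10 and N6-N1 each rise to a double bond.

The product, `C[C@:11]12[N:9]=[N:10][C@H:5]([N:1]=[N:6]1)[C@H:7]([N+](=O)[O-])[C@H:4]2C(F)(F)F`, is bicyclic. C11 and C5 are its bridgeheads, joined by three two-atom bridges: N9 and N10 make one, N6 and N1 a second, C4 and C7 the third. Each of the four reacting carbons is now bound to four atoms: C11 to the methyl carbon, N9, N6 and C4; C5 to its hydrogen, N10, N1 and C7; C7 to its hydrogen, the nitro nitrogen, C4 and C5; C4 to its hydrogen, the trifluoromethyl carbon, C7 and C11.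

Energies are electronic, at B3LYP-D3(BJ)/def2-SVP in the gas phase, counted from the complex of the two partners; how far a bond has come means the share made of its change in Wiberg bond order between the path's two ends. This step's barrier is 21.1 kcal/mol and its reaction energy -14.8 kcal/mol. The saddle point has C11-C4 at 2.20 Å (bond order 0.35) and C5-C7 at 2.09 Å (bond order 0.38). 39%: so far, on the mean, the two forming bonds have come at the saddle point; over 210 steps of the class, computed alike, the median is 42%, and the middle eight tenths run from 39% to 44%: this step lies at the lower edge of that span, within a point of its end. Cut in two at their median reaction energy, -7.0 kcal/mol, these steps part so: the more downhill half has its saddle points at a median of 41%, the other half at 43%: in this class the bonds have come less far at the saddle points of the more downhill steps; this step is of the more downhill half. Three classes computed alike, in the order of their median reaction energies, each with that median and with the median of how far the bonds have come at its saddle points: a 1,3-dipolar cycloaddition of a nitrile oxide to an alkene, 1,461 steps: -34.6 kcal/mol, 26%; a hetero-Diels-Alder reaction of a diene with a heterodienophile, 614 steps: -15.4 kcal/mol, 43%; this step's class, 210 steps: -7.0 kcal/mol, 42%. A next step of this step's class has 3 points to allow for around the class's median: eight of ten or more of its steps keep within that; less far the more downhill that next step is. At the more reliable ωB97M-V/def2-TZVP the median reaction energy for this step's class would be about -13 kcal/mol in place of -7.0 kcal/mol. At ωB97M-V/def2-TZVP the median reaction energy for the 1,3-dipolar cycloaddition of a nitrile oxide to an alkene would be about -45 kcal/mol in place of -34.6 kcal/mol.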